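Question: which bonds change on the way from `CC(C)C/[CH:5]=[CH:2]\[O:8][CH2:9][C:6]#[CH:7]` to `CC(C)C[C@H:5]([CH:7]=[C:6]=[CH2:9])[CH:2]=[O:8]`, and how high is the barrier of that step?

The bond to be made is C5-C7, and the bond to be broken is O8-C9. The step drawn here, read from left to right, is a propargyl Claisen-type [3,3]-sigmatropic rearrangement to an allene.

The reactant is a propargyl vinyl ether, an open chain with no ring. Its oxygen, O8, bridges two carbons: C2, a vinyl carbon, and C9, a methylene carbon. C2 bears one hydrogen and is double-bonded to C5. C5 bears one hydrogen and an isobutyl group, and across the C5-C2 double bond the isobutyl group and O8 are drawn cis. C9 bears two hydrogens and is joined to C6, which is triply bonded to C7, the terminal alkyne carbon with its one hydrogen. The isobutyl group is the only substituent on the reacting atoms.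

Besides the new bond C5-C7 and the loss of O8-C9, four bonds change their order. C2-O8 rises to a double bond and C5-C2 drops to a single bond. C9-C6 rises to a double bond and C6-C7 drops to a double bond. At the saddle point the reacting atoms C5, C2, O8, C9, C6 and C7 form a ring of six atoms.

The product is an open chain with an aldehyde group at C2 and a terminal allene running through C7, C6 and C9, with C9 as its methylene end. C5 is now a stereocentre, drawn with one configuration, and it bears one hydrogen, the isobutyl group, the aldehyde carbon C2 and the allene carbon C7.

B3LYP-D3(BJ)/def2-SVP for energies, geometries and harmonic frequencies alike, an ideal gas at 298.15 K and 1 atm; in this class one molecule passes through the saddle point, and barriers count from the reactant at its lowest located minimum. The Gibbs free energy of activation is the electronic barrier plus the changes in zero-point energy and thermal enthalpy, plus the entropy term, which is minus the temperature times the change in entropy. In electronic energy 27.2 kcal/mol, in free energy 27.5 kcal/mol: this reaction's correction comes to +0.3 kcal/mol. By itself the entropy term is +2.3 kcal/mol: on one molecule's way to the saddle point, translation and nearly all rotation stay as they were. Over 177 counted reactions of the class: a median of -0.6 kcal/mol, -1.4 kcal/mol to +0.5 kcal/mol for four in five; here it lies inside that range. What to try on a further reaction of the class: take off 0.6 kcal/mol, allow a margin of 1.1 kcal/mol; at least four cases in five stayed inside that. 27.2 kcal/mol less 0.6 kcal/mol leaves 26.6 kcal/mol; computed: 27.5 kcal/mol; the gap, 0.9 kcal/mol, lies inside the margin.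

How often such an estimate holds was counted on some computed cases of the class; for further cases it may hold less often.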